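How close does a forecast made from the bare structures come to the calculated transition state of this step?

Let us take it slowly, and begin with what the forecaster could see: the structures, the bonds that change, the level and the medium. What it could not see was any number of the calculation, whether an energy, a length or a bond order. The step as drawn is `F[C:1][F:8].COC(=O)O[C:3]#[C:4]C(F)(F)F>>COC(=O)O[C:3]1=[C:4](C(F)(F)F)[C@:1]1(F)[F:8]`. As drawn, from left to right, this step is an addition of a singlet carbene to an alkyne (a cyclopropene forms). Partner A is `F[C:1][F:8]`, which bears C1 and F8, and partner B is `COC(=O)O[C:3]#[C:4]C(F)(F)F`, which bears C3 and C4. Now read the drawing. C1 carries two fluorines, C3 carries the carbonate oxygen, and C4 carries the trifluoromethyl group. C1-C3 and C1-C4 form. The drawn product holds a three-membered ring.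

From here on we follow the forecaster's reasoning. The forecaster reasoned that partner A was a stabilized singlet carbene, with its empty orbital partly filled by fluorine lone pairs. The forecaster argued that the oxygen on C3 would raise the electron density at C4. The empty orbital should then reach for C4, so the new bond to C4 should be the shorter one at the transition state, and the bond to C3 should be the longer one. The forecaster reasoned that the stabilization of the carbene would push the barrier up, and that the electron-poor alkyne would push it up further. The forecaster pictured the carbene still distant from the alkyne at the transition state, with both forming bonds long. A transition state of this look should be early.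

Now to the calculation. It locates a saddle point with a single imaginary frequency of 390i cm-1. The optimised structure has C1-C3 measuring 2.03 Å at the transition state. The forecast of 2.50 Å for C1-C3 came out 0.47 Å too long. On the side of the trifluoromethyl group stands C1-C4 measuring 2.61 Å. The forecast of 2.20 Å for C1-C4 came out 0.41 Å too short. For scale, the path ends with C1-C3 measuring 1.45 Å at the product end of the path and C1-C4 measuring 1.47 Å.

How far have the new bonds come at the saddle point? By bond order is meant the Wiberg bond order in the IAO basis, by charge the IAO charge, at B3LYP-D3(BJ)/def2-SVP. The computed structure carries a bond order of 0.34 for C1-C3 at the transition state and a bond order of 0.26 for C1-C4. Between the alkyne carbons stands a bond order of 2.37 for C3-C4. The two forming bonds have made 30% of their change in bond order on average. The blind forecast that the transition state would be early holds: this is an early transition state. Comparing the two new bonds gives a synchronicity of 0.87 at the transition state. The path runs in two stages through a single transition state, with no minimum between them.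

That leaves the energies, so we need to fix how they are counted. Barriers are counted from the separated molecules; unless something else is named they are given in electronic energy with zero-point energy, in the gas phase, at ωB97M-V/def2-TZVP//B3LYP-D3(BJ)/def2-SVP. Over the whole step, the calculation arrives at a reaction energy of -53.6 kcal/mol in electronic energy with zero-point energy between the separate, relaxed molecules of the two sides at ωB97M-V/def2-TZVP//B3LYP-D3(BJ)/def2-SVP in the gas phase. Next, look at what it costs to distort each partner and what their contact pays back. The 0.2 kcal/mol of electronic energy to distort partner A, the 8.3 kcal/mol of electronic energy to distort partner B and the electronic interaction energy of -5.8 kcal/mol between them add up to the barrier of 2.7 kcal/mol in electronic energy above the separated molecules at B3LYP-D3(BJ)/def2-SVP in the gas phase. Now the barrier itself, level by level. With the saddle point and the minima on both sides kept as optimised at B3LYP-D3(BJ)/def2-SVP, the barrier in electronic energy with zero-point energy above the separated molecules in the gas phase comes to 3.4 kcal/mol at B3LYP-D3(BJ)/def2-SVP, 2.8 kcal/mol at PBE0-D3(BJ)/def2-SVP, 8.1 kcal/mol at ωB97X-D/def2-SVP, 10.8 kcal/mol at ωB97X-D/def2-TZVP and 10.4 kcal/mol at ωB97M-V/def2-TZVP. The blind forecast of 15.0 kcal/mol for the barrier in electronic energy with zero-point energy above the separated molecules at ωB97M-V/def2-TZVP//B3LYP-D3(BJ)/def2-SVP in the gas phase came out 4.6 kcal/mol too high.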